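I look first at what sits on the reacting atoms in `CS[C:5]1=[C:4](C)[C@@H:9]2[C:8](C)=[CH:7][C@H:6]1[C:10](=O)[O:11]2>>CS[c:5]1[cH:6][cH:7][c:8](C)[cH:9][c:4]1C.O=[C:10]=[O:11]`. C6 and C9 are the two bridgeheads. C6 carries the carbonyl carbon C10. C9 carries the oxygen O11. C10 and O11 are bonded to each other, and they form the bridge. C5, next to C6, carries a methylthio group. C4, next to C9, carries a methyl group. C8, on the other side of C9, carries a methyl group too.

Now I commit to what changes. C6-C10 breaks. C9-O11 breaks. The six-membered carbon ring from C4 round to C9 stays behind as a benzene ring, and carbon dioxide leaves.

The step drawn here, read from left to right, is a retro-Diels-Alder loss of carbon dioxide from the bicyclic adduct of a 2-pyrone and an alkyne.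

From these structures one would expect a strongly exothermic step. The forecaster reasoned that a benzene ring and a very stable carbon dioxide would both be gained. The forecaster assumed that gentle heating would be enough to expel the bridge. It reasoned that the methylthio group on C5 and the methyl groups on C4 and C8 would donate electrons. The forecaster concluded that those donors would shave the barrier slightly.

I need a convention before any number. Barriers are counted from the reactant at its lowest located minimum; unless something else is named they are given in electronic energy, in the gas phase, at ωB97M-V/def2-TZVP//B3LYP-D3(BJ)/def2-SVP.

So, how high is the climb? The calculation gives an 18.8 kcal/mol barrier in electronic energy above the reactant at its lowest located minimum at ωB97M-V/def2-TZVP//B3LYP-D3(BJ)/def2-SVP in the gas phase.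

The blind forecast of 26.0 kcal/mol for the barrier in electronic energy above the reactant at its lowest located minimum at ωB97M-V/def2-TZVP//B3LYP-D3(BJ)/def2-SVP in the gas phase lies 7.2 kcal/mol over the calculated value.

I move on through the kinds of energy. With zero-point energy I have a 17.3 kcal/mol barrier in electronic energy with zero-point energy above the reactant at its lowest located minimum at ωB97M-V/def2-TZVP//B3LYP-D3(BJ)/def2-SVP in the gas phase. Enthalpy comes next, with a 17.4 kcal/mol barrier in enthalpy above the reactant at its lowest located minimum at ωB97M-V/def2-TZVP//B3LYP-D3(BJ)/def2-SVP in the gas phase. Free energy brings a 17.2 kcal/mol barrier in free energy (harmonic, 1 atm) above the reactant at its lowest located minimum at ωB97M-V/def2-TZVP//B3LYP-D3(BJ)/def2-SVP in the gas phase. The treatment of low modes gives a 17.3 kcal/mol barrier in free energy (low modes after Grimme, 1 atm) above the reactant at its lowest located minimum at ωB97M-V/def2-TZVP//B3LYP-D3(BJ)/def2-SVP in the gas phase.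

One more choice remains. For a dissolved species, the standard state is the molar reference concentration at which its free energy is quoted, in place of a reference pressure. On that footing I write down a 17.2 kcal/mol barrier in free energy (harmonic, 1 M) above the reactant at its lowest located minimum at ωB97M-V/def2-TZVP//B3LYP-D3(BJ)/def2-SVP in the gas phase. The same footing with the low modes treated gives a 17.3 kcal/mol barrier in free energy (low modes after Grimme, 1 M) above the reactant at its lowest located minimum at ωB97M-V/def2-TZVP//B3LYP-D3(BJ)/def2-SVP in the gas phase.

Now the zero of the count. The minimum at the reactant end of the path is a starting point of its own. Counted from there, the calculation has a 19.0 kcal/mol barrier in electronic energy above the minimum at the reactant end of the path at ωB97M-V/def2-TZVP//B3LYP-D3(BJ)/def2-SVP in the gas phase.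

Where does the step lead? The path ends with a reaction energy in electronic energy between the minima at the two ends of the path at ωB97M-V/def2-TZVP//B3LYP-D3(BJ)/def2-SVP in the gas phase that comes to -44.3 kcal/mol. I also note a reaction energy in electronic energy between the minima at the two ends of the path at B3LYP-D3(BJ)/def2-SVP in the gas phase that comes to -50.0 kcal/mol. I finish with a reaction energy in electronic energy between the separate, relaxed molecules of the two sides at ωB97M-V/def2-TZVP//B3LYP-D3(BJ)/def2-SVP in the gas phase that comes to -39.7 kcal/mol.

The blind forecast of -46.0 kcal/mol for the reaction energy in electronic energy between the separate, relaxed molecules of the two sides at ωB97M-V/def2-TZVP//B3LYP-D3(BJ)/def2-SVP in the gas phase lies 6.3 kcal/mol under the calculated value.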